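The first thought on seeing these structures goes to a methyl carbon bearing bromine and to a carboxylate on a ring: `[C@@H]1([C@@H](C=C(C[C@H]1C=C)[C:1](=O)[O-:8])OC(C)C)NC(C)=O.[CH3:4][Br:9]>>C1C(=C[C@@H](OC(C)C)[C@@H]([C@@H]1C=C)NC(C)=O)[C:1]([O:8][CH3:4])=O.[Br-:9]`. The step is a halide displacement at carbon by a carboxylate. As drawn, C4 is the methyl carbon, Br9 is its bromine, and O8 is the charged oxygen of the carboxylate on C1. The substrate carries this group on a six-membered carbon ring, and the ring also bears a vinyl group, an isopropoxy group and an acetamido group. O8-C4 forms and C4-Br9 breaks; the products are a methyl ester and a bromide ion.

The forecaster pictured O8 attacking C4 from the side opposite Br9. It reasoned that the charge of the carboxylate was spread over two oxygens, and that this would make the nucleophile a modest one. The forecaster expected an attraction between ion and dipole to hold the two partners together, and it thought that reaching the transition state would cost part of that attraction. The forecaster judged that the barrier would be higher than for a bare small anion, and it expected that barrier to stay below those of typical neutral substitutions. The forecaster argued that the charge would spread from the small carboxylate onto the larger bromide. It reasoned that this change and the new ester would make the step clearly release energy, and it concluded that the transition state should be early. The forecaster concluded that the carbon-bromine bond should be stretched only moderately at that point. It expected the forming carbon-oxygen bond to remain long beside its length in the ester.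

The source of the geometries and energies is a neural network potential, OrbMol v2. Energies are gas-phase electronic energy, measured from the complex of both partners, unless noted. For the height of the step, the calculation arrives at a barrier that comes to 12.6 kcal/mol. The blind forecast of 14.0 kcal/mol for the barrier proved 1.4 kcal/mol too high. One starting conformer stands behind the barrier.

Turning to the bonds at the saddle point, GFN2-xTB yielded charges and Wiberg bond orders. The optimised structure shows a bond order of 0.33 for O8-C4 in the transition structure and a bond order of 0.57 for C4-Br9, alongside a bond order of 1.39 for C1-O8.

The carbon-bromine bond is the next question. Computed geometries give C4-Br9 at 1.97 Å at the path's start and a C4-Br9 distance of 2.38 Å at the transition state. The guess of 2.30 Å for C4-Br9 lay 0.08 Å too short. For the oxygen side, the structures show O8-C4 of length 1.42 Å at the end of the path and an O8-C4 distance of 2.02 Å in the transition state. The forecast of 2.07 Å for O8-C4 came out 0.05 Å too long. The potential was fitted to ωB97M-V in def2-TZVPD.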